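The bonds to be made and broken are read from the labelled reaction `C/[N:4]=[C:8](\C(F)(F)F)[CH-:1][N+:7]#[C:5]C1CCCC1>>C[n:4]1[c:8](C(F)(F)F)[cH:1][n:7][c:5]1C1CCCC1`. The step drawn here, read from left to right, is a ring closure of a C-imidoyl nitrile ylide to an imidazole. The drawing has one bond to make, C5-N4, and none to break. The reactant is built on an open chain of five atoms, running N4, C8, C1, N7, C5. At one end of the chain, N4 carries a methyl group and is double-bonded to C8. At the other end, C5 carries a cyclopentyl group and is triple-bonded to N7. C8 bears a trifluoromethyl group. C1 bears one hydrogen and a formal negative charge, and N7 bears a formal positive charge, which makes the reactant neutral overall with two opposite formal charges inside it. The new bond C5-N4 joins the two ends of the chain. The product is a neutral imidazole, a five-membered ring with two nitrogen atoms, and it carries no formal charges. In one Kekulé form of that ring, C8-N4 drops to a single bond and C1-C8 rises to a double bond, while C5-N7 is drawn double where the reactant has it triple. In the product, N4 is bonded to three carbon atoms, the methyl carbon among them. N7 is bonded to two ring carbons and carries no substituent. C1 is the one ring carbon with a hydrogen. A reaction energy is the difference between the reactant and the product, each at its lowest located minimum; the two levels differ in how the energy is computed, not in the structures: the geometries are those of B3LYP-D3(BJ)/def2-SVP; the energies are electronic, in the gas phase. At M06-2X/def2-TZVP this step's reaction energy is -67.0 kcal/mol; at ωB97M-V/def2-TZVP it is -69.4 kcal/mol, a shift of -2.4 kcal/mol. Within the class, over 77 counted steps, the same change of level shifts the reaction energy by -1.7 kcal/mol in the median, by -2.6 kcal/mol to -1.3 kcal/mol in eight of ten; among those counted, this step lies inside that span. For a further step of this class, its reaction energy at M06-2X/def2-TZVP less 1.7 kcal/mol stands for the one at ωB97M-V/def2-TZVP, give or take 0.9 kcal/mol (how far that span reaches from its median); what the margin covers is the shift's spread among the counted steps, not the error of either level; 0.9 kcal/mol of margin on a median of 1.7 kcal/mol is more than half: what carries to a further step is the direction of the shift more than its size. This step by the rule: -67.0 kcal/mol less 1.7 kcal/mol comes to -68.7 kcal/mol; the calculation at ωB97M-V/def2-TZVP has -69.4 kcal/mol; the two values lie 0.7 kcal/mol apart, inside the margin; taken over unchanged, the value at M06-2X/def2-TZVP would lie 2.4 kcal/mol from the one at ωB97M-V/def2-TZVP.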